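The tert-butyl member: `C[C:9](C)=[S+:2][O-:1].CC(C)(C)C[C:3]#[CH:6]>>CC(C)(C)C[C:3]1=[CH:6][C:9](C)(C)[S:2][O:1]1`. The dimethoxymethyl member: `C[C:9](C)=[S+:2][O-:1].COC(C[C:3]#[CH:6])OC>>COC(C[C:3]1=[CH:6][C:9](C)(C)[S:2][O:1]1)OC`.

One class holds both reactions shown: taken from left to right as drawn, either one is a 1,3-dipolar cycloaddition of a sulfine (a thiocarbonyl oxide) to an alkyne.

One swap separates the two: the tert-butyl member has a tert-butyl group where the dimethoxymethyl member has a dimethoxymethyl group, a carbon with one hydrogen and two methoxy groups on it. Everything from here on goes for both members. The left-hand side holds two separate molecules. One is the sulfine: C9 carries two methyl groups and is double-bonded to S2, which has a formal plus charge and holds O1, with a formal minus charge. The other is a terminal alkyne, C3 triple-bonded to C6, with a hydrogen on C6 and a methylene on C3. The right-hand side holds one molecule, a five-membered ring running O1, S2, C9, C6, C3 and back to O1, with no formal charges. New on the right: C9-C6 and O1-C3, so two bonds form. No connection between two atoms is gone. What is gone is multiple bonding: C9-S2 drops to a single bond, and C6-C3, triple on the left, is a ring double bond on the right. The swapped group sits on the methylene attached to C3, so one carbon lies between it and C3, on the left-hand side and on the right-hand side alike.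

For both members the reaction energy is taken between the separate, relaxed molecules of the two sides, right-hand side less left-hand side; in the solvent model no structure is relaxed again: reactants and products stand as optimised in the gas phase; a difference of 1.0 kcal/mol or less is too close to call; above that, the lower reaction energy is the more negative or less positive one; only the medium changes; the reaction energies stay electronic and at B3LYP-D3(BJ)/def2-SVP. In the gas phase, -60.1 kcal/mol is computed as the reaction energy of the tert-butyl member, -61.2 kcal/mol as that of the dimethoxymethyl member: a difference of 1.1 kcal/mol, and the dimethoxymethyl member lies lower. In a conductor-like polarizable continuum model of acetonitrile the tert-butyl member shows a reaction energy of -54.7 kcal/mol, the dimethoxymethyl member one of -56.0 kcal/mol; the dimethoxymethyl member's reaction energy is the lower of the two, by 1.3 kcal/mol. The dimethoxymethyl member's reaction energy less the tert-butyl member's equals the energy of an exchange on paper, in which the dimethoxymethyl member's reaction runs forwards and the tert-butyl member's backwards. The step from the gas phase to the conductor-like model of acetonitrile changes the reaction energy of the tert-butyl member by +5.4 kcal/mol and that of the dimethoxymethyl member by +5.2 kcal/mol; with its sign, the difference is -1.1 kcal/mol before and -1.3 kcal/mol after the change, 0.2 kcal/mol apart. The count for this class covers 566 pairs built from 461 reactions: one reaction energy shifts by 4.7 kcal/mol and a pair's difference by 0.5 kcal/mol (median sizes); in eight pairs out of ten the difference changes by 1.0 kcal/mol at most; 435 pairs can be ranked in the gas phase, and in the conductor-like model of acetonitrile the ranking is unchanged in 411, reversed in 1 and lost, as too close, in 23; this pair was itself counted. On a further pair from this class, take the difference as it stands in the gas phase and use that value in the conductor-like model of acetonitrile: eight pairs out of ten stay within 1.0 kcal/mol; in 411 of the 435 ranked pairs the lower member stays the same; one reaction energy alone shifts by 4.7 kcal/mol in the median, at least double the 0.5 kcal/mol of a difference; the 1.0 kcal/mol reflects how the differences scatter, not how accurate the continuum model is. Held against that rule, this pair's difference changes by 0.2 kcal/mol, within the rule's 1.0 kcal/mol; the dimethoxymethyl member stays the lower member, in the gas phase and in the conductor-like model of acetonitrile.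

How often such an estimate holds was counted on some computed cases of the class; for further cases it may hold less often.

Oxidised sulfur needs a larger basis than def2-SVP. With the geometries unchanged, a better level, ωB97M-V/def2-TZVP, gives gas-phase reaction energies of -48.5 kcal/mol for the tert-butyl member and -49.9 kcal/mol for the dimethoxymethyl member.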